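What barrier, what lengths of the two breaking bonds and what kind of transition state belong to the loss of carbon dioxide from `CCC[C@H]1CC(=O)O1`?

The forecaster could see the structures, the bonds that change, the level and the medium, and it could see no number of the calculation. The reaction as drawn is `CCC[C@H:2]1[CH2:9][C:6](=O)[O:4]1>>CCC[CH:2]=[CH2:9].O=[C:6]=[O:4]`. The ring has four atoms: C2, C9, C6 and O4. C2 carries the propyl group, and C6 carries the carbonyl oxygen outside the ring. C2-O4 and C9-C6 break. The products are `[CH2:9]=[CH:2]CCC` and `O=[C:6]=[O:4]`. C9-C2 rises to a double bond in the alkene, and O4-C6 rises to a double bond in the carbon dioxide.

The forecaster reasoned that the opening of the four-membered ring would temper the barrier. It also expected help from the two very stable products, one of them carbon dioxide. The propyl group on C2 was expected to take the barrier down somewhat by supporting a partial positive charge at that carbon. The forecaster thought that the two breaking bonds would differ in character. C2-O4 should stretch well past a normal single bond, since it was polar and the propyl group would stabilise a carbocation-like centre on C2. C9-C6 was expected to stretch only moderately. The forecaster reasoned that this nonpolar carbon-carbon bond would start out longer and would be less advanced. The forecaster pictured a transition state with both bonds only partly broken and the alkene double bond barely formed. It concluded that this transition state would be central.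

Now the calculation. The path runs in one stage. Take the carbon-carbon bond of the ring. The optimised structures have C9-C6 measuring 1.53 Å at the reactant end of the path and C9-C6 measuring 1.79 Å at the transition state. The forecast of 1.90 Å for C9-C6 was 0.11 Å too long, which counts as a hit. On the oxygen side of the ring stand C2-O4 measuring 1.47 Å at the reactant end of the path and C2-O4 measuring 2.16 Å at the transition state. The forecast of 2.10 Å for C2-O4 was 0.06 Å too short, which counts as a hit.

Next comes the electronic side of the ring. By bond order is meant the Wiberg bond order in the IAO basis, by charge the IAO charge, at B3LYP-D3(BJ)/def2-SVP. The ring oxygen has a charge of -0.37 e on O4 at the reactant end of the path and a charge of -0.52 e on O4 at the transition state. The carbonyl carbon has a charge of 0.53 e on C6 at the reactant end of the path and a charge of 0.58 e on C6 at the transition state. Among the bonds that break, the bond order of C9-C6 at the transition state, 0.56, is larger than that of C2-O4, 0.20. The other two ring bonds carry C9-C2 with a bond order of 1.28 at the transition state and O4-C6 with a bond order of 1.48. C9-C6 has made 41% of its change in bond order, and C2-O4 has made 78% of its change in bond order. On average the two breaking bonds stand at 60% of their change in bond order, with a synchronicity of 0.69 at the transition state. The blind forecast that the transition state would be central holds: this is a central transition state.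

That leaves the energy of the reaction. What follows is electronic energy at ωB97M-V/def2-TZVP on geometries from B3LYP-D3(BJ)/def2-SVP in the gas phase wherever nothing else is named, with each barrier counted from the reactant at its lowest located minimum. For the reaction as a whole the calculation gives a -6.2 kcal/mol reaction energy in electronic energy between the separate, relaxed molecules of the two sides at ωB97M-V/def2-TZVP//B3LYP-D3(BJ)/def2-SVP in the gas phase. With the saddle point and the minima on both sides kept as optimised at B3LYP-D3(BJ)/def2-SVP, the barrier in electronic energy above the reactant at its lowest located minimum in the gas phase comes to 36.0 kcal/mol at B3LYP-D3(BJ)/def2-SVP, 35.9 kcal/mol at B3LYP-D3(BJ)/6-31G(d), 40.8 kcal/mol at M06-2X/6-311+G(d,p), 44.3 kcal/mol at M06-2X/6-31G(d) and 40.5 kcal/mol at ωB97M-V/def2-TZVP. The blind forecast of 42.0 kcal/mol for the barrier in electronic energy above the reactant at its lowest located minimum at ωB97M-V/def2-TZVP//B3LYP-D3(BJ)/def2-SVP in the gas phase was 1.5 kcal/mol too high, which counts as a hit.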